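On seeing the two structures, the forecaster thought of a ring closure in which both ends of one molecule add to the triple bond of the other. The drawn structures say this much: partner A is `COC(=O)[C:1](=[N+:3]=[N-:9])C(C)=O`, which bears C1, N3 and N9, and partner B is `[CH:6]#[C:5]C(F)(F)F`, which bears C5 and C6. C1 carries an ester group and an acetyl group, C5 carries the trifluoromethyl group, and C6 carries a hydrogen. In the product `COC(=O)[C@@:1]1(C(C)=O)[N:3]=[N:9][CH:6]=[C:5]1C(F)(F)F` the bond C1-C5 forms and the bond N9-C6 forms, so a five-membered ring closes, with four different substituents on one of its carbons.

The forecaster reasoned that the two carbonyl groups would drain the diazo carbon of its nucleophilicity. It reasoned that the trifluoromethyl group would leave the alkyne depleted as well, so that neither frontier-orbital pairing should be strong. A cost in entropy was expected on top, since two molecules would become one. From this the forecaster inferred a barrier above that of a simple diazoalkane adding to an alkyne. On the geometry, the forecaster argued that the terminal nitrogen should keep its nucleophilicity best (a mistake, since the nucleophilic end of a diazo compound is the carbon) and that the terminal alkyne carbon should be the readier site of attack. The bond between nitrogen and carbon was therefore expected to be the shorter of the two at the saddle point, and the bond between the two substituted carbons was expected to be the longer. The forecaster judged that a high barrier and a strongly exothermic closure would pull in opposite directions, so that the transition state should be central.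

The optimised saddle point, which carries a single imaginary frequency of 460i cm-1, can be taken bond by bond. For the carbon-carbon contact the calculation finds a C1-C5 distance of 2.27 Å at the transition state, against a C1-C5 distance of 1.50 Å at the product end of the path. The blind forecast of 2.40 Å for C1-C5 at the transition state was 0.13 Å too long, which counts as a hit. The other contact shows an N9-C6 distance of 2.09 Å, and the closed ring has an N9-C6 distance of 1.42 Å at the product end of the path. As to this length, the blind forecast of 2.15 Å for N9-C6 at the transition state was 0.06 Å too long, which counts as a hit.

Lengths alone do not tell how much bonding is present, and for that a convention is needed: charges are IAO charges and bond orders are Wiberg bond orders in the IAO basis, at B3LYP-D3(BJ)/def2-SVP. In these terms the bond order of C1-C5 at the transition state, 0.30, is smaller than that of N9-C6, 0.36. The multiple bonds that give up bond order are C1-N3, which goes from a double to a single bond, C5-C6 with a bond order of 2.46 at the transition state and N3-N9 with a bond order of 2.31; the last is drawn double on both sides, and only its computed order falls. Referred to the whole change of each bond, C1-C5 has made 30% of its change in bond order, and N9-C6 has made 33% of its change in bond order. The computed measure of how evenly the changes run is a synchronicity of 0.96 at the transition state, and the two forming bonds have made 32% of their change in bond order on average at the transition state. Concerning the place of the saddle point along the path, the blind forecast that the transition state would be central does not hold: the transition state is early.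

There remains the height of the barrier, and here the convention of the energies must be fixed: the level is ωB97M-V/def2-TZVP//B3LYP-D3(BJ)/def2-SVP in the gas phase and the energies are given in free energy (low modes after Grimme, 1 atm), unless something else is named; a barrier is counted from the separated molecules. A decomposition of the electronic energy is available for the two fragments. Bending the diazo compound takes 22.5 kcal/mol of electronic energy to distort partner A into its transition-state shape at B3LYP-D3(BJ)/def2-SVP in the gas phase. The alkyne requires 14.0 kcal/mol of electronic energy to distort partner B into its transition-state shape at B3LYP-D3(BJ)/def2-SVP in the gas phase. Against these stands an electronic interaction energy of -21.3 kcal/mol between the two distorted partners at the transition state at B3LYP-D3(BJ)/def2-SVP in the gas phase. The ring closure as a whole has a -24.5 kcal/mol reaction energy in free energy (low modes after Grimme, 1 atm) between the separate, relaxed molecules of the two sides at ωB97M-V/def2-TZVP//B3LYP-D3(BJ)/def2-SVP in the gas phase. The choice of functional matters for the barrier: with the saddle point and the minima on both sides kept as optimised at B3LYP-D3(BJ)/def2-SVP, the barrier in free energy (low modes after Grimme, 1 atm) above the separated molecules in the gas phase comes to 29.2 kcal/mol at B3LYP-D3(BJ)/def2-SVP, 36.4 kcal/mol at B3LYP/6-31G(d), 27.8 kcal/mol at B3LYP-D3(BJ)/6-31G(d), 37.8 kcal/mol at M06-2X/def2-TZVP and 35.4 kcal/mol at ωB97M-V/def2-TZVP. Of the height, the blind forecast of 30.0 kcal/mol for the barrier in free energy (low modes after Grimme, 1 atm) above the separated molecules at ωB97M-V/def2-TZVP//B3LYP-D3(BJ)/def2-SVP in the gas phase was 5.4 kcal/mol too low.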